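Which groups sit on or next to the reacting atoms in `C[c:6]1[n:9]o[c:8](N)[c:2]1C>>C[C:6]1=[C:2](C)[C@@:8]2(N)O[N:9]12`?

Sorted by what happens to the bonds, this step stands with steps that start from one molecule, from two public data sets, recomputed at one level, in which likewise a carbon-nitrogen bond forms, an aromatic carbon-carbon bond becomes a double bond, an aromatic carbon-carbon bond becomes a single bond, an aromatic carbon-nitrogen bond becomes a single bond, an aromatic carbon-oxygen bond becomes a single bond and an aromatic nitrogen-oxygen bond becomes a single bond. Of a structure only the changing bonds, and which of them have an atom in common, decide on membership; 10 non-hydrogen atoms is the largest member's size.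

The reactant is one five-membered ring of three carbons, a nitrogen and an oxygen, with the nitrogen and the oxygen adjacent. C8 carries the amino group and is bonded to the ring oxygen. Its ring neighbour C2 carries a methyl group. C6, next to C2, carries another methyl group and is bonded to N9. N9 has no substituent: its two neighbours are C6 and the ring oxygen.

Which bonds change between these atoms? C8 and N9 are both bonded to the oxygen, and C8-N9 forms between them. C8-C2 drops to a single bond. C6-N9 drops to a single bond. C6-C2 rises to a double bond.

What is new in the product? It has two rings that share one bond: a three-membered ring of one carbon, the oxygen and the nitrogen, and a four-membered ring of three carbons and the nitrogen. The shared bond is C8-N9. C8 now bears the amino group, the oxygen, N9 and C2, and N9 bears three single bonds, to the oxygen, C6 and C8.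

One level throughout, B3LYP-D3(BJ)/def2-SVP, gas phase, geometries and harmonic frequencies included; in this class one molecule passes through the saddle point; each barrier is taken from the minimum at the reactant end of the path. Zero-point energy is what a molecule's vibrations keep at absolute zero; a barrier takes in its change from starting point to saddle point. This step's barrier goes from 79.3 kcal/mol in electronic energy to 77.0 kcal/mol with zero-point energy: by -2.3 kcal/mol. The class is counted over 32 steps: their median correction is -3.2 kcal/mol, and four in five of them fall between -3.6 kcal/mol and -2.5 kcal/mol; the step told here lies over that range. With only the electronic barrier of a further step in hand: take off 3.2 kcal/mol, keep 0.7 kcal/mol as margin; at least four of five counted steps lay inside. On this step the rule predicts 76.1 kcal/mol, the calculation finds 77.0 kcal/mol, 0.9 kcal/mol away, outside the margin.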